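Which bonds have to be made and broken when the two molecules in `FC(F)[C:9]#[N+:5][S-:1].CO[C@H](C)[CH:8]=[O:2]>>CO[C@H](C)[C@@H:8]1[S:1][N:5]=[C:9](C(F)F)[O:2]1` become one?

C9-O2 and S1-C8 are the two bonds to be made, O2-C8 drops to a single bond, and C9-N5 drops from a triple to a double bond.

The step drawn here, read from left to right, is a 1,3-dipolar cycloaddition of a nitrile sulfide to a carbonyl group.

On the left stands the nitrile sulfide `FC(F)[C:9]#[N+:5][S-:1]`, a chain of C9, N5 and S1 with a formal plus charge on N5 and a formal minus charge on S1. The carbon end, C9, carries a difluoromethyl group. Its partner `CO[C@H](C)[CH:8]=[O:2]` is an aldehyde: C8 is the carbonyl carbon, O2 the carbonyl oxygen, and C8 carries one hydrogen and a stereocentre bearing a methoxy group and a methyl group. On the right stands the single product `CO[C@H](C)[C@H:8]1[O:2][C:9](C(F)F)=[N:5][S:1]1`, a five-membered ring of one sulfur, one nitrogen, one oxygen and two carbons, and the formal charges of the nitrile sulfide are gone from it. The new ring joins the sulfur end of the nitrile sulfide to the carbonyl carbon and the carbonyl oxygen to the nitrile carbon. C8 is now a ring carbon and a stereocentre of its own, drawn with a defined configuration.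

A reaction energy here is the product side's energy less the reactant side's, taken between the separate, relaxed molecules of the two sides; the class is one in which two molecules become one; the level is B3LYP-D3(BJ)/def2-SVP in the gas phase, for geometries and harmonic frequencies too. A correction of +4.1 kcal/mol leads from this step's reaction energy of -41.5 kcal/mol in electronic energy to -37.4 kcal/mol with zero-point energy. The correction is a change in zero-point energy, the energy that every vibration keeps even at absolute zero: one molecule made from two has more vibrations than the two had together. Taking every class together, over 22,029 computed steps in which two molecules become one, none larger than 28 non-hydrogen atoms, the median correction is +4.5 kcal/mol, four in five from +3.4 kcal/mol to +5.6 kcal/mol; so a step of no known class is estimated by its electronic reaction energy plus 4.5 kcal/mol, with 1.1 kcal/mol as the margin. That margin comes from the classes counted, most of them cycloadditions, and holds less often outside them. In this class by itself 63 steps are counted: a median correction of +3.7 kcal/mol, with four in five from +3.1 kcal/mol to +4.6 kcal/mol; the step told here stands inside that range. The class's rule gives a further step's reaction energy with zero-point energy as its electronic reaction energy plus 3.7 kcal/mol, give or take 0.9 kcal/mol (how far that range reaches from its median); the two margins come from how far the corrections scatter; the error of the level itself is in neither. On this step, by the count of molecules alone, -41.5 kcal/mol plus 4.5 kcal/mol gives -37.0 kcal/mol, 0.4 kcal/mol from the computed -37.4 kcal/mol: inside the count's margin of 1.1 kcal/mol. By the class's median, -41.5 kcal/mol plus 3.7 kcal/mol, the estimate for this step is -37.8 kcal/mol: a gap of 0.4 kcal/mol to the computed -37.4 kcal/mol, inside the class's margin of 0.9 kcal/mol; of the two rules neither lands nearer. On the same geometries the more reliable ωB97M-V/def2-TZVP gives this step an electronic reaction energy of -49.1 kcal/mol.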